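`C1CC[CH2:7][C:6](C2CC2)([N+:9](=[O:3])[O-:1])C1`

Notes on one change: the group on C6. In `[O:3]=[N+:9]([O-:1])[C:6]1(C2CC2)CCCC[CH2:7]1` C6 carries a cyclopropyl group, and in `CC(=O)OCC1([N+](=O)[O-])CCCCC1` it carries an acetoxymethyl group. Nothing else changes.

The step, drawn for the cyclopropyl member: `C1CC[CH2:7][C:6](C2CC2)([N+:9](=[O:3])[O-:1])C1>>[O:3]=[N:9][OH:1].C1CC[CH:7]=[C:6](C2CC2)C1`. H7 leaves C7 and lands on O1: H7-C7 breaks and H7-O1 forms. C6-N9 breaks as well, and C7-C6 rises to a double bond. The acetoxymethyl member makes the same bond changes on the same labels.

The varied group sits directly on a reacting atom, at one end of the breaking C6-N9 bond, and it stays there throughout. What does swapping it do to the barrier? What does it do at the transition state? Where does the step end?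

Energies now: here the level is ωB97M-V/def2-TZVP//B3LYP-D3(BJ)/def2-SVP in the gas phase, energies are told in electronic energy and a barrier is measured from the reactant at its lowest located minimum, save where something else is named. In the calculation, going from the acetoxymethyl member to the cyclopropyl member lowers the barrier in electronic energy above the reactant at its lowest located minimum at ωB97M-V/def2-TZVP//B3LYP-D3(BJ)/def2-SVP in the gas phase by 3.5 kcal/mol, from 48.2 kcal/mol to 44.7 kcal/mol.

On to the two transition states, bond by bond, and for that, charges are IAO charges and bond orders are Wiberg bond orders in the IAO basis, at B3LYP-D3(BJ)/def2-SVP. The group stands on C6, and the bond to ask about at the outset is C6-N9. How far has it come beside the two bonds to H7? The calculation finds that C6-N9 is further along than H7-O1 at the transition state of the cyclopropyl member, and C6-N9 is further along than H7-C7 at the transition state of the cyclopropyl member.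

Now the two members side by side: the two members are about the same in the share of its change in bond order that H7-O1 has made, the share of its change in bond order that H7-C7 has made, the share of its change in bond order that C6-N9 has made, the charge on H7, the charge on C7 and the charge on N9, all at the transition state.

What about C6 itself, the atom that bears the group? The charge on C6 at the transition state of the cyclopropyl member, 0.16 e, is more positive than that at the transition state of the acetoxymethyl member, 0.13 e.

And O1, the oxygen that takes up H7? The cyclopropyl member shows a charge of -0.36 e on O1 at the transition state of the cyclopropyl member, and the acetoxymethyl member shows a charge of -0.34 e on O1 at the transition state of the acetoxymethyl member.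

Then the end of the step. Both members give `O=NO`, alongside the ring alkenes `C1=C(C2CC2)CCCC1` and `CC(=O)OCC1=CCCCC1`. Computed for the separate molecules, the reaction energy in electronic energy between the separate, relaxed molecules of the two sides at ωB97M-V/def2-TZVP//B3LYP-D3(BJ)/def2-SVP in the gas phase for the acetoxymethyl member, 21.6 kcal/mol, and that for the cyclopropyl member, 21.4 kcal/mol, are about the same.

One more look at the two barriers: the barrier in electronic energy above the reactant at its lowest located minimum at B3LYP-D3(BJ)/def2-SVP in the gas phase for the acetoxymethyl member, 44.7 kcal/mol, is higher than that for the cyclopropyl member, 42.6 kcal/mol.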